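`CC(C)[C:8]1([C:2](C)=O)[CH:4]=[CH:3][CH:5]=[CH:1]1`

A: Ring carbon C8 carries two groups, an isopropyl group and an acetyl group whose carbonyl carbon is C2. Its ring neighbours, C4 and C1, each carry one hydrogen, and the ring has five carbons. The step as drawn: `CC(C)[C:8]1([C:2](C)=O)[CH:4]=[CH:3][CH:5]=[CH:1]1>>CC(C)[C:8]1=[CH:1][CH:5]=[CH:3][C@@H:4]1[C:2](C)=O`.

B: Which bonds have to change?

A: C2-C8 breaks and C2-C4 forms. In the drawing, C8-C1 and C3-C5 rise to double bonds, while C4-C3 and C5-C1 drop to single bonds. The step drawn here, read from left to right, is a [1,5]-sigmatropic shift of an acyl group around a cyclopentadiene ring.

B: What would one expect from the structures alone?

A: The forecaster pictured a single continuous passage with no intermediate. It reasoned that C2 would bridge C8 and C4 at comparable distances. It also argued that the carbonyl could take up electron density from the diene, so the barrier should lie markedly under that of an alkyl shift. The isopropyl group should help too, as C8, which carries it, changes from a quaternary carbon to a planar ring carbon in conjugation.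

B: And which bond would move earlier?

A: The forecaster argued that C2-C8 should loosen from C8 ahead of the closing of C2-C4. It judged that the bridged transition state should be central.

B: What do the energies along the path refer to?

A: Unless the sentence names something else, read every energy as electronic energy at B3LYP-D3(BJ)/def2-SVP in the gas phase and every barrier as measured from the minimum at the reactant end of the path. For the bonds, by bond order is meant the Wiberg bond order in the IAO basis.

B: Where does the transition state lie?

A: 52% of the stretch of the path in which the bonds change lies before the transition state. Watch C2 between C4 and C8. At 51% of the stretch of the path in which the bonds change, the electronic energy at B3LYP-D3(BJ)/def2-SVP in the gas phase is 22.3 kcal/mol above the minimum at the reactant end of the path, with C2-C4 at 1.96 Å (bond order 0.38), C2-C8 at 1.96 Å (0.41).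

B: Now its position in terms of the bond changes.

A: The blind forecast that the transition state would be central holds: at the transition state the two forming and breaking bonds stand, on average, at 50% of their change in bond order; under 40% counts as early and over 60% as late, so it is central; the per cent of the stretch measures something else, the place on the way.

B: Do the two bonds change together or one after the other?

A: C2-C8 reaches half of its change at 48% of the stretch of the path in which the bonds change; C2-C4 reaches half of its change at 56% of that stretch. The blind forecast that C2-C8 would change before C2-C4 along the path has the numbers leaning for it: they put C2-C8 ahead, though not by enough on every measure for a firm call.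

B: How many stages does the path have?

A: The forecast that the path would run in one stage holds: the path has a single stage.

B: How high is the barrier?

A: The calculation arrives at a barrier that comes to 25.7 kcal/mol in electronic energy above the minimum at the reactant end of the path at ωB97M-V/def2-TZVP//B3LYP-D3(BJ)/def2-SVP in the gas phase. The path's own profile gives a barrier that comes to 22.3 kcal/mol in electronic energy above the minimum at the reactant end of the path at B3LYP-D3(BJ)/def2-SVP in the gas phase. The blind forecast of 22.0 kcal/mol for the barrier in electronic energy above the minimum at the reactant end of the path at B3LYP-D3(BJ)/def2-SVP in the gas phase lies 0.3 kcal/mol under the calculated value and counts as a hit.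

B: Further along, what do C2-C4 and C2-C8 look like?

A: At 99% of the stretch of the path in which the bonds change, the electronic energy at B3LYP-D3(BJ)/def2-SVP in the gas phase is 4.2 kcal/mol above the minimum at the reactant end of the path, with C2-C4 at 1.58 Å (bond order 0.87), C2-C8 at 2.31 Å (0.06). At 99% of that stretch the path is not yet at its end: the energy there lies 6.4 kcal/mol above the minimum at the product end of the path. The step carries a reaction energy that comes to -2.2 kcal/mol in electronic energy between the minima at the two ends of the path at B3LYP-D3(BJ)/def2-SVP in the gas phase.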